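The forecaster could see the two structures and the bonds that change. It could see the level and the medium too. It could see no energy, no length and no charge from the calculation. I start where it started, with the drawing. Here is the step: `O=[N+]([O-])/[CH:9]=[CH:4]/[CH:6]=[CH2:5].Brc1ccc(C[CH:8]=[O:2])cc1>>O=[N+]([O-])[C@H:9]1[CH:4]=[CH:6][CH2:5][C@@H:8](Cc2ccc(Br)cc2)[O:2]1`. The step drawn here, read from left to right, is a hetero-Diels-Alder reaction of a diene with a heterodienophile. Partner A is `[CH2:5]=[CH:6]/[CH:4]=[CH:9]/[N+](=O)[O-]`, which bears C4, C5, C6 and C9, and partner B is `[O:2]=[CH:8]Cc1ccc(Br)cc1`, which bears O2 and C8.

I read the atoms one at a time and commit to each point. Partner A is a chain of four carbons in the sequence C9, C4, C6, C5. C9 bears the nitro group. C5 is the methylene end. The chain has two double bonds, C4-C9 and C5-C6, with C6-C4 as the single bond between them. Partner B is an aldehyde. Its carbonyl carbon is C8, its oxygen is O2, and a bromobenzyl group stands on C8.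

Now the product. C8 is joined to C5, and O2 is joined to C9. Two bonds form: C5-C8 and C9-O2. The ring that closes has six members, five carbons and one oxygen. C8-O2 drops to a single bond. C4-C9 drops to a single bond as well, and so does C5-C6. C6-C4 rises to a double bond. The nitro group stays on C9 and the bromobenzyl group stays on C8. Both of these carbons flank O2 in the ring.

Three questions are open: how high the barrier is, how long the two new bonds are, and what the transition state looks like. The forecaster reasoned that the nitro group would lower the barrier considerably. The forecaster reasoned that the terminal carbon C5 would attack the electrophilic carbonyl carbon C8. It expected a short C5-C8 at the saddle point. The forecaster thought oxygen a poor nucleophile here. It expected C9-O2 to stay stretched at the saddle point. The forecaster pictured the carbon-carbon bond well formed and the carbon-oxygen bond still long. It concluded that the transition state would be central.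

I turn to the calculation. The level is ωB97M-V/def2-TZVP//B3LYP-D3(BJ)/def2-SVP in the gas phase, the energies are given in electronic energy and a barrier is counted from the separated molecules, unless something else is named. Where does the path end? The step comes out with a reaction energy that comes to -30.3 kcal/mol in electronic energy between the separate, relaxed molecules of the two sides at ωB97M-V/def2-TZVP//B3LYP-D3(BJ)/def2-SVP in the gas phase. How high is the climb? On the geometries optimised at B3LYP-D3(BJ)/def2-SVP, the saddle point's and those of the minima on both sides, the barrier in electronic energy above the separated molecules in the gas phase comes to 18.5 kcal/mol at B3LYP-D3(BJ)/def2-SVP, 30.8 kcal/mol at B3LYP/6-31G(d), 25.5 kcal/mol at M06-2X/def2-TZVP, 16.6 kcal/mol at PBE0-D3(BJ)/def2-SVP and 25.1 kcal/mol at ωB97M-V/def2-TZVP. The blind forecast of 20.0 kcal/mol for the barrier in electronic energy above the separated molecules at ωB97M-V/def2-TZVP//B3LYP-D3(BJ)/def2-SVP in the gas phase was 5.1 kcal/mol too low.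

What does each partner pay to reach that point? The electronic distortion energy of partner A at B3LYP-D3(BJ)/def2-SVP in the gas phase, 28.4 kcal/mol, is larger than that of partner B, 17.1 kcal/mol. Set beside that is an electronic interaction energy of -26.9 kcal/mol between the two distorted partners at the transition state at B3LYP-D3(BJ)/def2-SVP in the gas phase. I look at the frontier orbitals next. Partner B offers the HOMO of partner B at -6.6 eV at B3LYP-D3(BJ)/def2-SVP, and partner A offers the LUMO of partner A at -2.9 eV at B3LYP-D3(BJ)/def2-SVP. The gap from the HOMO of partner A to the LUMO of partner B at B3LYP-D3(BJ)/def2-SVP, 6.6 eV, is larger than the gap from the HOMO of partner B to the LUMO of partner A at B3LYP-D3(BJ)/def2-SVP, 3.7 eV.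

I try a continuum around the molecules, with two different media. The barrier, counted from the separated molecules, rises by 2.3 kcal/mol on the way from the gas phase into the SMD (solvation model based on density) continuum model of toluene, at B3LYP-D3(BJ)/def2-SVP, in electronic energy. The barrier, counted from the separated molecules, rises by 3.1 kcal/mol on the way from the gas phase into the SMD (solvation model based on density) continuum model of acetonitrile, at B3LYP-D3(BJ)/def2-SVP, in electronic energy.

That closes the energies. I move to the geometry, one new bond at a time. The optimised structure has C5-C8 measuring 1.97 Å at the transition state. The forecast of 2.05 Å for C5-C8 was 0.08 Å too long, which counts as a hit. For the carbon-oxygen bond, the same structure has C9-O2 measuring 2.04 Å. The forecast of 2.60 Å for C9-O2 was 0.56 Å too long. For scale, I set down C5-C8 measuring 1.53 Å at the product end of the path and C9-O2 measuring 1.37 Å.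

Lengths are one measure. Bond orders are another. The charges are IAO charges and the bond orders are of Wiberg's kind, in the IAO basis, at B3LYP-D3(BJ)/def2-SVP. For the two new bonds I read a C5-C8 bond order of 0.51 at the transition state and a C9-O2 bond order of 0.34. On the aldehyde side I read a C8-O2 bond order of 1.40. Along the chain of partner A I read a C4-C9 bond order of 1.45, a C6-C4 bond order of 1.42 and a C5-C6 bond order of 1.38.

Charges come next, atom by atom. On the carbonyl carbon I find a charge of 0.29 e on C8 at the reactant end of the path and then a charge of 0.17 e on C8 at the transition state. On the oxygen I find a charge of -0.39 e on O2 at the reactant end of the path and then a charge of -0.45 e on O2 at the transition state. On the carbon with the nitro group I find a charge of -0.10 e on C9 at the reactant end of the path and then a charge of 0.03 e on C9 at the transition state.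

The last question is how far the new bonds have come. C5-C8 has covered 52% of the way to its product bond order. C9-O2 has covered 32% of the way to its product bond order. C5-C8 is further along than C9-O2 at the transition state. The structure has a synchronicity of 0.77 at the transition state. The path runs in one stage. The two forming bonds have made 42% of their change in bond order on average at the transition state. The blind forecast that the transition state would be central holds: the saddle point is central.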